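`C[S:3]C.C1CC1[C:7](=[O:5])[O:2][OH:4]`

Start with the groups, as on any reaction scheme. Two methyl groups sit on S3. The other molecule carries a three-membered carbon ring. That ring hangs on the carbonyl carbon C7, which holds O5 as its double-bonded oxygen and O2 as its link to the peroxide chain. O2 is joined to O4, and O4 carries H4 at the end of the chain.

Drawn in full, the step is `C[S:3]C.C1CC1[C:7](=[O:5])[O:2][OH:4]>>C[S:3](C)=[O:4].C1CC1[C:7]([OH:5])=[O:2]`.

As drawn, from left to right, this step is an oxidation of a sulfide or thiophene at sulfur by a peracid.

Read the two sides against each other. Two bonds form and two break. S3-O4 forms and O4-O2 breaks, so the outer peroxide oxygen ends up on sulfur. H4-O5 forms and O4-H4 breaks, so the hydrogen ends up on the old carbonyl oxygen. C7-O5 drops to a single bond, and O2-C7 rises to a double bond.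

Anyone planning this step now has three questions. How high is the barrier? High above what: two molecules apart, or the pair already sitting together? And how far does the number move when the same structures are scored by another method?

The level is ωB97M-V/def2-TZVP//B3LYP-D3(BJ)/def2-SVP in the gas phase and the energies are given in electronic energy, unless something else is named; a barrier is counted from the separated molecules. For this step, the calculation finds a barrier of 14.8 kcal/mol in electronic energy above the separated molecules at ωB97M-V/def2-TZVP//B3LYP-D3(BJ)/def2-SVP in the gas phase.

Now start the count at the minimum on the reactant end of the path, where the two molecules sit together. The same saddle point then has a barrier of 20.2 kcal/mol in electronic energy above the complex of the two partners at ωB97M-V/def2-TZVP//B3LYP-D3(BJ)/def2-SVP in the gas phase.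

How far apart do the two zeros lie with the method that produced the geometries? Counted from the complex of the two partners the barrier in electronic energy at B3LYP-D3(BJ)/def2-SVP in the gas phase is 8.7 kcal/mol higher than counted from the separated molecules. One caution: in a basis of this size each partner borrows the other's basis functions once the two are close, which lowers the complex and the transition state by a few kcal/mol against the separated molecules (basis-set superposition).

Now hold the structures fixed and change only the method that scores them. What does each method give? In the calculation, the barrier in electronic energy above the separated molecules in the gas phase, always with the saddle point and the minima on both sides as optimised at B3LYP-D3(BJ)/def2-SVP, comes to 4.6 kcal/mol at B3LYP-D3(BJ)/def2-SVP, 8.5 kcal/mol at B3LYP/6-31G(d), 18.4 kcal/mol at M06-2X/6-31G(d) and 14.8 kcal/mol at ωB97M-V/def2-TZVP.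

How much does each swap amount to on its own, measured from the method behind the geometries? For one swap, going from B3LYP-D3(BJ)/def2-SVP to B3LYP/6-31G(d)//B3LYP-D3(BJ)/def2-SVP, in electronic energy in the gas phase, raises the barrier, counted from the separated molecules, by 3.9 kcal/mol. For the other, going from B3LYP-D3(BJ)/def2-SVP to M06-2X/6-31G(d)//B3LYP-D3(BJ)/def2-SVP, in electronic energy in the gas phase, raises the barrier, counted from the separated molecules, by 13.8 kcal/mol.

Where does the step lead?

The step shows a reaction energy in electronic energy between the minima at the two ends of the path at B3LYP-D3(BJ)/def2-SVP in the gas phase that comes to -43.8 kcal/mol.

The same step shows a reaction energy in electronic energy between the minima at the two ends of the path at ωB97M-V/def2-TZVP//B3LYP-D3(BJ)/def2-SVP in the gas phase that comes to -53.9 kcal/mol.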